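What does the step `Brc1ccc([C:8]2=[CH:10][CH2:9][CH:4]=[CH:2][CH2:1]2)cc1>>Brc1ccc(-[c:8]2[cH:10][cH:9][cH:4][cH:2][cH:1]2)cc1.[H][H]` change among its named atoms, and what barrier belongs to it? The step drawn here, read from left to right, is a loss of dihydrogen from a cyclohexa-1,4-diene to an arene.

The six-membered carbon ring of the reactant carries one substituent, a para-bromophenyl group, and that group sits on C8. C8 belongs to the double bond C10-C8 and bears no hydrogen. Its two ring neighbours are C10, a vinylic carbon with one hydrogen, and C1, a methylene carbon, which places the aryl group directly next to one of the two reacting methylene groups. The other methylene carbon, C9, stands between C10 and C4, and it carries only hydrogens beyond its two ring bonds. The other double bond of the ring is C2-C4, with one hydrogen on each of its carbons. C1 and C9 lie across the ring from each other, with C8 and C10 on one side and C2 and C4 on the other. The bromine stands on the outer ring, on the carbon opposite the link to C8, and is no reacting atom.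

Each methylene group gives up one hydrogen: H9 from C9 and H1 from C1. The bonds H9-C9 and C1-H1 break, and the new bond H9-H1 forms, which gives the dihydrogen molecule. Within the ring, C9-C10, C9-C4, C8-C1 and C1-C2, all single as drawn, gain double-bond character, while C10-C8 and C2-C4, double as drawn, lose their localised double-bond character. New in the product is a benzene ring made of these six carbons, in which C1 and C9 each bear one hydrogen and C8 bears the bromophenyl group.

Geometries from B3LYP-D3(BJ)/def2-SVP; on them electronic energies in the gas phase, barriers from the reactant at its lowest located minimum. The barrier of this step: 50.2 kcal/mol at M06-2X/def2-TZVP; 49.3 kcal/mol at ωB97M-V/def2-TZVP; the move, -0.9 kcal/mol. Of its class 73 steps are computed alike: for them that move has a median of -0.7 kcal/mol, and eight of ten lie between -0.9 kcal/mol and -0.4 kcal/mol: this step lies at the lower edge of that span. For a next step of this class computed alike: add the class's median to the barrier at M06-2X/def2-TZVP and allow for 0.3 kcal/mol: in eight of ten or more of these steps the sum lay that near the barrier at ωB97M-V/def2-TZVP. For this step too the sum came within the allowance: 49.5 kcal/mol, 0.2 kcal/mol from its barrier at ωB97M-V/def2-TZVP; taken as it is, the barrier at M06-2X/def2-TZVP misses that at ωB97M-V/def2-TZVP by 0.9 kcal/mol; this step is itself among the 73 steps counted.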